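How much does the barrier of this step depend on the level of theory?

Start from the bonds in `C[S@:3](=[O:8])[S:5][CH:7](c1ccco1)c1ccco1>>C[S:3][OH:8].c1coc([C:7](c2ccco2)=[S:5])c1`: H7-O8 has to form, and H7-C7 and S5-S3 have to break. Read the left side atom by atom. S3 carries a methyl group, a double bond to O8 and a single bond to S5. S5 is joined to C7, and C7 carries H7 and two furan rings. On the right, the former H7 is bonded to O8, and S3 still carries its methyl group and O8. C7-S5 rises to a double bond, and S3-O8 drops to a single bond. The step drawn here, read from left to right, is a syn elimination of a thiosulfinate over five centres, giving a thiocarbonyl compound and a sulfenic acid.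

At the saddle point H7, O8, S3, S5 and C7 form a ring of five atoms. That saddle point and the minima on both sides were optimised at B3LYP-D3(BJ)/def2-SVP, and every other level here is a single point on those geometries. Three questions are open. How high is the barrier at each level? What is the reaction energy at each? And how far does each barrier lie from the value at the level of the geometry?

The level here is B3LYP-D3(BJ)/def2-SVP in the gas phase and the kind of energy electronic energy, save where another is named; a barrier is measured from the reactant at its lowest located minimum. The calculation gives an 11.2 kcal/mol barrier at B3LYP-D3(BJ)/def2-SVP in the gas phase, in electronic energy, above the reactant at its lowest located minimum. The single points begin with a 9.8 kcal/mol barrier at B3LYP/def2-SVP//B3LYP-D3(BJ)/def2-SVP in the gas phase, in electronic energy, above the reactant at its lowest located minimum. Next comes a 14.5 kcal/mol barrier at ωB97X-D/def2-SVP//B3LYP-D3(BJ)/def2-SVP in the gas phase, in electronic energy, above the reactant at its lowest located minimum. Changing the basis set on that functional brings a 23.2 kcal/mol barrier at ωB97X-D/def2-TZVP//B3LYP-D3(BJ)/def2-SVP in the gas phase, in electronic energy, above the reactant at its lowest located minimum. The remaining single point supplies a 21.3 kcal/mol barrier at M06-2X/def2-TZVP//B3LYP-D3(BJ)/def2-SVP in the gas phase, in electronic energy, above the reactant at its lowest located minimum.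

Now the reaction energies. The optimised minima yield a reaction energy of 3.2 kcal/mol at B3LYP-D3(BJ)/def2-SVP in the gas phase, in electronic energy, between the separate, relaxed molecules of the two sides. Beside it stands a reaction energy of -5.9 kcal/mol at B3LYP/def2-SVP//B3LYP-D3(BJ)/def2-SVP in the gas phase, in electronic energy, between the separate, relaxed molecules of the two sides. The next single point brings a reaction energy of 2.5 kcal/mol at ωB97X-D/def2-SVP//B3LYP-D3(BJ)/def2-SVP in the gas phase, in electronic energy, between the separate, relaxed molecules of the two sides. With the other basis set the entry is a reaction energy of 12.0 kcal/mol at ωB97X-D/def2-TZVP//B3LYP-D3(BJ)/def2-SVP in the gas phase, in electronic energy, between the separate, relaxed molecules of the two sides. The remaining single point supplies a reaction energy of 9.7 kcal/mol at M06-2X/def2-TZVP//B3LYP-D3(BJ)/def2-SVP in the gas phase, in electronic energy, between the separate, relaxed molecules of the two sides.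

That leaves the third question, taken level by level in the same order. Start with the dispersion term: at B3LYP-D3(BJ)/def2-SVP, in electronic energy, the D3(BJ) dispersion term raises the barrier, counted from the reactant at its lowest located minimum, by 1.4 kcal/mol. Staying with that basis set, going from B3LYP-D3(BJ)/def2-SVP to ωB97X-D/def2-SVP//B3LYP-D3(BJ)/def2-SVP, in electronic energy in the gas phase, raises the barrier, counted from the reactant at its lowest located minimum, by 3.3 kcal/mol. With the other basis set, going from B3LYP-D3(BJ)/def2-SVP to ωB97X-D/def2-TZVP//B3LYP-D3(BJ)/def2-SVP, in electronic energy in the gas phase, raises the barrier, counted from the reactant at its lowest located minimum, by 12.0 kcal/mol. Finally, going from B3LYP-D3(BJ)/def2-SVP to M06-2X/def2-TZVP//B3LYP-D3(BJ)/def2-SVP, in electronic energy in the gas phase, raises the barrier, counted from the reactant at its lowest located minimum, by 10.1 kcal/mol.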